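Nothing here is taken on trust, so start with what the drawing itself shows. In `C=C/[CH:8]=[N+:1](/C)[O-:6]` the carbon C8 carries a vinyl group and one hydrogen, and it is doubly bonded to N1. N1 bears a methyl group and a formal positive charge, and O6, bonded to N1, bears the formal negative charge. In `COC[CH:4]=[S:7]` the carbon C4 carries a methoxymethyl group and one hydrogen, and it is doubly bonded to S7. The reaction as drawn is `C=C/[CH:8]=[N+:1](/C)[O-:6].COC[CH:4]=[S:7]>>C=C[C@H:8]1[N:1](C)[O:6][C@H:4](COC)[S:7]1`.

The step drawn here, read from left to right, is a 1,3-dipolar cycloaddition of a nitrone to a thiocarbonyl group.

Now count the bonds in the drawing. C8-S7 and O6-C4 are the two that form, and they close a ring of five atoms: C8, N1, O6, C4 and S7. C8-N1 drops to a single bond. S7-C4 drops to a single bond as well. The ring as drawn carries no formal charge on N1 or O6, and the vinyl and methoxymethyl groups stay on C8 and C4. The transition state is endo, with the methoxymethyl group on C4 pointing to the side of the dipole's middle atom, N1.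

What the drawing leaves open takes numbers, and numbers take terms: here the level is B3LYP-D3(BJ)/def2-SVP in the gas phase, energies are told in electronic energy and a barrier is measured from the complex of the two partners, save where something else is named, and by bond order is meant the Wiberg bond order in the IAO basis.

Where on the path does the transition state lie, and how far apart are the atoms of C8-S7 and of O6-C4 there? At 47% of the stretch of the path in which the bonds change, the electronic energy at B3LYP-D3(BJ)/def2-SVP in the gas phase is 3.9 kcal/mol above the complex of the two partners, with C8-S7 at 2.62 Å (bond order 0.26), O6-C4 at 1.91 Å (0.46).

How high is the barrier, then? The climb comes out as a barrier of 3.9 kcal/mol above the complex of the two partners, in electronic energy at B3LYP-D3(BJ)/def2-SVP in the gas phase. Beside it stands a barrier of 5.4 kcal/mol above the complex of the two partners, in electronic energy at ωB97M-V/def2-TZVP//B3LYP-D3(BJ)/def2-SVP in the gas phase.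

A sceptic asks next about the saddle point itself: how far have the bond changes come there? Judged by how far the bond changes have come at the transition state, 37% on average (under 40% early, over 60% late), the transition state is early; the per cent of the stretch says where it lies on the way, which is another measure. The path runs in one stage.

On the other side of the barrier, how short have C8-S7 and O6-C4 become, and what are their bond orders? At 96% of the stretch of the path in which the bonds change, the electronic energy at B3LYP-D3(BJ)/def2-SVP in the gas phase is 10.0 kcal/mol below the complex of the two partners, with C8-S7 at 2.04 Å (bond order 0.80), O6-C4 at 1.47 Å (0.90). From the point at 96% of that stretch the energy has 2.8 kcal/mol yet to fall to the minimum at the product end of the path. The step as a whole has a reaction energy that comes to -12.8 kcal/mol between the minima at the two ends of the path, in electronic energy at B3LYP-D3(BJ)/def2-SVP in the gas phase.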